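`CC(C)[N+:3](=[CH2:1])[B-:4](F)(F)[CH2:8]/[CH:9]=[CH:6]/C>>CC(C)[N:3]([CH2:1][C@H:6](C)[CH:9]=[CH2:8])[B:4](F)F`

`C[N+:3](=[CH2:1])[B-:4](F)(F)[CH2:8]/[CH:9]=[CH:6]/C>>C[N:3]([CH2:1][C@@H:6](C)[CH:9]=[CH2:8])[B:4](F)F`

The two reactions shown share their class: either one, taken from left to right as drawn, is a transfer of the allyl group from boron to the imine carbon within the adduct of an allylborane with an imine, over a ring of six, giving an aminoborane.

The isopropyl member and the methyl member share one frame. On the left-hand side of each, the imine nitrogen N3 carries a positive charge and a double bond to the methylene carbon C1. N3 is also bonded to B4, which carries a negative charge and two fluorines. B4 holds the allyl group at C8, with the carbon-carbon double bond between C9 and C6 and a methyl group on C6. On the right-hand side of each stands an aminoborane with no formal charges. The new bond is C6-C1, and C8-B4 is gone. C9-C8 rises to a double bond, while C6-C9 and N3-C1 each drop to a single bond. C6 now bears C1, its methyl group and a vinyl group that ends in C8. The one group that is changed sits on N3 on both sides: an isopropyl group in the isopropyl member, a methyl group in the methyl member. N3 is itself an atom whose bonds change, through N3-C1, and it stands next to C1 and B4, the atoms of the new bond and the lost one.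

The reaction energies compared are electronic ones, for the gas phase; a difference of 1.0 kcal/mol or less is too close to call; above that, the lower reaction energy is the more negative or less positive one; the four numbers rest on the structures optimised at B3LYP-D3(BJ)/def2-SVP; a reaction energy is, for both members, the difference between the reactant and the product, each at its lowest located minimum, left-hand side subtracted from right-hand side.

Taken at B3LYP-D3(BJ)/def2-SVP, the reaction energy is -21.1 kcal/mol in the isopropyl member's case and -22.2 kcal/mol in the methyl member's: a difference of 1.1 kcal/mol, and the methyl member lies lower.

The reaction energies at B3LYP-D3(BJ)/def2-TZVP are -20.6 kcal/mol (the isopropyl member) and -22.2 kcal/mol (the methyl member); the difference comes to 1.6 kcal/mol, and the lower value belongs to the methyl member.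

Subtracting the isopropyl member's reaction energy from the methyl member's gives the energy of a formal exchange: the methyl member's reaction forwards, the isopropyl member's backwards.

Between B3LYP-D3(BJ)/def2-SVP and B3LYP-D3(BJ)/def2-TZVP the shifts in reaction energy are +0.5 kcal/mol for the isopropyl member, 0.0 kcal/mol for the methyl member; the difference reads -1.1 kcal/mol at B3LYP-D3(BJ)/def2-SVP and -1.6 kcal/mol at B3LYP-D3(BJ)/def2-TZVP and so changes by 0.5 kcal/mol.

From 134 reactions of this class 182 pairs were formed and counted: by size, reaction energies shift by 0.9 kcal/mol in the median and differences change by 0.4 kcal/mol; eight in ten differences change by no more than 0.8 kcal/mol; of 102 pairs with a lower member at B3LYP-D3(BJ)/def2-SVP, that member is still the lower at B3LYP-D3(BJ)/def2-TZVP in 90, the other one in none, and the call is too close in 12; this pair is one of the pairs counted for the class.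

If a pair is a new one of this class, take the difference as it stands at B3LYP-D3(BJ)/def2-SVP and use that value at B3LYP-D3(BJ)/def2-TZVP: eight pairs out of ten stay within 0.8 kcal/mol; in 90 of the 102 ranked pairs the lower member stays the same; for a single reaction energy the median shift is 0.9 kcal/mol: at least twice a difference's 0.4 kcal/mol; whether either level is right in itself, these counts do not say.

Held against that rule, this pair's difference changes by 0.5 kcal/mol, within the rule's 0.8 kcal/mol; the ranking is the same both times: the methyl member lies lower at B3LYP-D3(BJ)/def2-SVP and at B3LYP-D3(BJ)/def2-TZVP.

How often such an estimate holds was counted on some computed cases of the class; for further cases it may hold less often.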